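`C/[N:6]=[CH:8]/[NH:4][CH2:5][CH2:1]O`

A: Start with the bonds. C1-N6 forms, and C1-C5 breaks. The reactant is `C/[N:6]=[CH:8]/[NH:4][CH2:5][CH2:1]O`, the product `C[N:6](/[CH:8]=[NH+:4]\[CH2-:5])[CH2:1]O`.

B: Let me read that off the drawing. C1 is the methylene carbon that bears the hydroxyl group. In the reactant it is bonded to C5, and C5 hangs on N4. N6 is the nitrogen with the methyl group, at the other end of the chain N4, C8, N6.

A: Yes. The hydroxymethyl unit leaves C5 and ends up on N6. In the product as drawn, C5 is a terminal methylene with a formal negative charge, N4 carries a formal positive charge, and N6 has three carbon neighbours.

B: And the double bond moves in the drawing. C8-N6 drops to a single bond. The double bond of the product is drawn from C8 to N4.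

A: Right. The whole change reads `C/[N:6]=[CH:8]/[NH:4][CH2:5][CH2:1]O>>C[N:6](/[CH:8]=[NH+:4]\[CH2-:5])[CH2:1]O`.

B: Then my questions. How is the path shaped? Where on it does the transition state lie? How far have the two bonds at C1 come there? And how high is the barrier?

A: Two conventions, so that we mean the same things: charges are IAO charges and bond orders are Wiberg bond orders in the IAO basis. As for the energies, barriers are counted from the minimum at the reactant end of the path; unless something else is named they are given in electronic energy, in the gas phase, at B3LYP-D3(BJ)/def2-SVP.

B: Fine. The shape of the path, then.

A: In the calculation, the path runs in one stage.

B: And the position of the saddle point on it?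

A: By the computed profile, the transition state comes at 48% of the stretch of the path in which the bonds change. Also, judged by how far the bond changes have come, the transition state is central.

B: Then look at C1 close to that place. It sits between its old partner C5 and its new partner N6. What are the two distances and bond orders there?

A: For the point next to the saddle, 49% into the stretch of the path in which the bonds change, the electronic energy at B3LYP-D3(BJ)/def2-SVP in the gas phase stands at 79.3 kcal/mol above the minimum at the reactant end of the path; C1-N6 is 2.17 Å long (bond order 0.38), C1-C5 is 2.50 Å long (0.39).

B: Which of the two bonds has come further at the transition state itself?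

A: On that, C1-C5 is further along than C1-N6 at the transition state.

B: Can that be pinned to places on the path for each bond?

A: For the bond to the old partner, C1-C5 reaches half of its change at 42% of the stretch of the path in which the bonds change. For the bond to the new partner, C1-N6 reaches half of its change at 59% of that stretch.

B: Now the height. What does the climb come out as?

A: The optimised path has a barrier in electronic energy above the minimum at the reactant end of the path at B3LYP-D3(BJ)/def2-SVP in the gas phase that comes to 79.3 kcal/mol.

B: Is there a second value on the same geometries?

A: Yes, the single-point energies yield a barrier in electronic energy above the minimum at the reactant end of the path at ωB97M-V/def2-TZVP//B3LYP-D3(BJ)/def2-SVP in the gas phase that comes to 86.7 kcal/mol.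

B: Last, the far end of the stretch. I want to see where C1 stands relative to N6 and to C5 there, and where the energy stands.

A: At the end, 100% into the stretch of the path in which the bonds change, the electronic energy at B3LYP-D3(BJ)/def2-SVP in the gas phase stands at 50.2 kcal/mol above the minimum at the reactant end of the path; C1-N6 is 1.56 Å long (bond order 0.89), C1-C5 is 2.85 Å long (0.03).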